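`[RhH2+:1]<-1<-2(<-[CH2:3]=[CH:6]1[C@@H](/C=C/c1ccc(O)cc1)c1ccc(O)cc1)(<-[OH]C)<-[P:5](CC[P:4]2(C(C)C)C(C)C)(C(C)C)C(C)C`

The chelate ring that P4 and P5 form with Rh1 stands on both sides of this step, as does the branch on C6, with its hydroxyphenyl group and its styryl arm. Only the bonds among Rh1, H1, C3 and C6 are rearranged in `[RhH2+:1]<-1<-2(<-[CH2:3]=[CH:6]1[C@@H](/C=C/c1ccc(O)cc1)c1ccc(O)cc1)(<-[OH]C)<-[P:5](CC[P:4]2(C(C)C)C(C)C)(C(C)C)C(C)C>>[RhH+:1]<-1([C@H:6]([CH3:3])[C@@H](/C=C/c2ccc(cc2)O)c2ccc(O)cc2)(<-[OH]C)<-[P:5](C(C)C)(CC[P:4]1(C(C)C)C(C)C)C(C)C`, which leads from an alkene complex to a rhodium alkyl. What happens here is a hydride shift from a cationic rhodium dihydride to the end carbon of a bound alkene. Side-on, C3 and C6 hold the metal, with H1 and a further hydrogen beside them. In the starting complex Rh1 bears bis(diisopropylphosphino)ethane and methanol. Both geometries and energies were computed with OrbMol v2 (a neural network potential). The system bears a single positive charge overall, and no counterion was included. At the start the alkene is already lined up with the bond from Rh1 to H1.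

The forecaster, who saw the structures, the kind of step and a remark on the starting form, and no number, took the metal for an electron-poor rhodium centre that held the alkene mainly through donation from it, leaving the alkene electrophilic and ready to accept H1. The strongly donating chelate, it reasoned, activated the hydride, particularly if a phosphorus lay opposite, and the starting alignment left little to reorganise, which pointed to a low barrier. Against this it set the direction of transfer: H1 went to the terminal carbon and left the metal on C6, whose branch sat near the isopropyl groups, and that crowding was taken to raise the barrier slightly and reduce the driving force. It also saw little help for partial positive charge on C6, as the aryl and vinyl groups lay one carbon away. For the product it pictured an alkyl hydride with an open site, short of one donor contact, with an agostic contact from the new methyl group or a contact from the pendant arene or alkene recovering some of that loss, and it looked for moderate exothermicity. It placed the saddle fairly early to central, with Rh1-H1 stretched only modestly, the hydride staying bridged between Rh1 and C3.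

OrbMol v2 imitates ωB97M-V/def2-TZVPD, and a small network taught at that level on like steps corrected the electronic energies. One arrangement of the ligands was computed. Barriers count from the first minimum, in gas-phase electronic energy. The hydrogen crosses a barrier that comes to 2.9 kcal/mol. The path began from one starting conformer. The guess for the barrier, 8.0 kcal/mol, proved 5.1 kcal/mol too high. The end lies 2.6 kcal/mol below the start. The guess for end minus start, -7.0 kcal/mol, ended up 4.4 kcal/mol too low. In one direction, forward or back, the barrier is near the error of the method. Zero-point energy is left out of the electronic energies, while a hydrogen moves in this step.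

The geometry carries the rest of the account. C3-H1 forms, and Rh1-H1 and Rh1-C3 pass into an agostic contact. At the top Rh1-H1 reads 1.61 Å; it is 1.57 Å at the outset and 1.82 Å at the finish. The guess for Rh1-H1 in the transition state, 1.70 Å, came out 0.09 Å too long. The saddle-point length of C3-H1 is left out, as the method fixes it less well. At the finish C3-H1 stands at 1.19 Å. The angle Rh1-H1-C3 is 74° at the outset, about 90° at the top and 97° at the finish. The contact to the end carbon runs alongside these: Rh1-C3 runs from 2.26 Å at the outset to 2.24 Å at the top and to 2.30 Å at the finish. The drawing omits it, but at the end H1 and C3 are still held by Rh1, an agostic contact. Within the former alkene, at the outset C6-C3 is 1.38 Å, at the top 1.42 Å, at the finish 1.49 Å. For the carbon that stays on the metal, Rh1-C6 goes from 2.16 Å at the top to 2.07 Å at the finish. The chelate takes part at both its donors: Rh1-P4 measures 2.35 Å at the top, against 2.40 Å at the outset and 2.25 Å at the finish, and Rh1-P5 moves from 2.27 Å at the outset to 2.31 Å at the top and to 2.36 Å at the finish. The earlier and later steps of the cycle were not computed.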